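What barrier and what transition state belong to the step `C=C/[CH:3]=[C:4](c1cccc(Cl)c1)\[CH:7]=[CH:8]/[CH3:9]>>C=C[CH2:3]/[C:4](c1cccc(Cl)c1)=[CH:7]\[CH:8]=[CH2:9]`?

The forecaster could see the structures, the bonds that change, the level and the medium; it could see no number of the calculation. As drawn, H9 sits on the methyl carbon C9. C9 is attached to C8, C8 is doubly bonded to C7, C7 is joined to C4, and C4 is doubly bonded to C3. C4 carries the chlorophenyl group and C3 carries a vinyl group. The reactant is an open chain, and its one ring is the benzene ring of the chlorophenyl group. In the product the former H9 sits on C3, and C9 is the end of a terminal double bond. H9-C3 forms and H9-C9 breaks. C9-C8 and C7-C4 each rise to a double bond, while C8-C7 and C4-C3 each drop to a single bond.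

The step drawn here, read from left to right, is a [1,5]-sigmatropic hydrogen shift.

The forecaster pictured H9 moving along the five-carbon chain from C9 to C3 in a single concerted passage. The forecaster reasoned that the barrier would come mainly from bending the chain into a cyclic array and from partly breaking a carbon-hydrogen bond. It judged that the chlorophenyl group on C4 would change little, since it would conjugate with the double bonds in reactant and product alike. The forecaster argued that the vinyl group on C3 would lose its conjugation once C3 turned tetrahedral. That loss should push the transition state a little toward the product side. It expected the forming H9-C3 bond to be slightly shorter than the breaking H9-C9 bond. The forecaster reasoned that a hydrogen passing between two carbons of similar character should keep the geometry close to symmetric. The forecaster concluded that both partial bonds would have nearly one length and that the transition state would be central.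

The calculation now takes up the same questions in turn. The level is ωB97M-V/def2-TZVP//B3LYP-D3(BJ)/def2-SVP in the gas phase and the energies are given in electronic energy with zero-point energy, unless something else is named; a barrier is counted from the reactant at its lowest located minimum. How high is the climb? Keeping the structures of the saddle point and of the minima on both sides as B3LYP-D3(BJ)/def2-SVP gave them, the barrier in electronic energy with zero-point energy above the reactant at its lowest located minimum in the gas phase is 34.7 kcal/mol at B3LYP-D3(BJ)/def2-SVP, 37.6 kcal/mol at M06-2X/6-311+G(d,p), 37.6 kcal/mol at M06-2X/6-31G(d), 37.9 kcal/mol at M06-2X/def2-TZVP and 37.7 kcal/mol at ωB97M-V/def2-TZVP. For the barrier, the blind forecast of 34.0 kcal/mol for the barrier in electronic energy with zero-point energy above the reactant at its lowest located minimum at ωB97M-V/def2-TZVP//B3LYP-D3(BJ)/def2-SVP in the gas phase lies 3.7 kcal/mol under the calculated value. The medium comes next. Going from the gas phase to the SMD (solvation model based on density) continuum model of acetonitrile at B3LYP-D3(BJ)/def2-SVP, in electronic energy, moves the barrier, counted from the reactant at its lowest located minimum, by 0.3 kcal/mol, which counts as about the same. Going from the gas phase to the SMD (solvation model based on density) continuum model of toluene at B3LYP-D3(BJ)/def2-SVP, in electronic energy, moves the barrier, counted from the reactant at its lowest located minimum, by 0.2 kcal/mol, which counts as about the same. Between the two sides of the step stands a 4.2 kcal/mol reaction energy in electronic energy with zero-point energy between the separate, relaxed molecules of the two sides at ωB97M-V/def2-TZVP//B3LYP-D3(BJ)/def2-SVP in the gas phase.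

What does the saddle point look like? The optimised structure has a single imaginary frequency of 1551i cm-1. The breaking bond has H9-C9 measuring 1.10 Å at the reactant end of the path and H9-C9 measuring 1.42 Å at the transition state. The forecast of 1.43 Å for H9-C9 is 0.01 Å longer than the calculated value and counts as a hit. The forming bond has H9-C3 measuring 1.11 Å at the product end of the path and H9-C3 measuring 1.46 Å at the transition state. The forecast of 1.40 Å for H9-C3 is 0.06 Å shorter than the calculated value and counts as a hit. H9-C3 at the transition state, 1.46 Å, is longer than H9-C9, 1.42 Å.

How far have the bonds come at the saddle point? The charges are IAO charges and the bond orders are of Wiberg's kind, in the IAO basis, at B3LYP-D3(BJ)/def2-SVP. The two bonds to H9 show an H9-C3 bond order of 0.43 at the transition state and an H9-C9 bond order of 0.47. The two chain bonds bound for double order show a C9-C8 bond order of 1.41 and a C7-C4 bond order of 1.44. The two bound for single order show a C8-C7 bond order of 1.42 and a C4-C3 bond order of 1.25. Which charges go with this? The migrating atom has 0.14 e on H9 at the reactant end of the path and 0.15 e on H9 at the transition state. The carbon it leaves has -0.39 e on C9 at the reactant end of the path and -0.34 e on C9 at the transition state. The carbon it reaches has -0.15 e on C3 at the reactant end of the path and -0.21 e on C3 at the transition state. The path runs in one stage, and along the path H9-C9 and H9-C3 change together. H9-C3 makes up 51% of the stretching of the two forming and breaking bonds in the imaginary mode, and H9-C9 makes up 49% of the stretching of the two forming and breaking bonds in the imaginary mode. H9-C3 stands at 47% of its change in bond order at the transition state, and H9-C9 stands at 51% of its change in bond order. On average the two forming and breaking bonds stand at 49% of their change in bond order. The structure also has a synchronicity of 0.95 at the transition state. H9-C9 and H9-C3 are about equally far along at the transition state. As for the look of the saddle point, the blind forecast that the transition state would be central holds: the transition state is central.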